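Good, let's begin at the reactant end of the path, where every bond stands as drawn on the left of this scheme: `NC(=O)/[CH:4]=[CH:5]/[CH:6]=[CH:9]/CCCC[CH:1]=[CH2:3]>>NC(=O)[C@H:4]1[CH2:3][C@@H:1]2CCCC[C@H:9]2[CH:6]=[CH:5]1`. The step drawn here, read from left to right, is an intramolecular Diels-Alder reaction.

Take the left side atom by atom with me. You have an open chain with an amide group at one end, and that group sits on C4. C4 is double-bonded to C5, C5 is single-bonded to C6, and C6 is double-bonded to C9. From C9 a tether of four methylene groups runs to C1, and C1 carries the terminal double bond to C3, so C3 is a methylene end.

Now read the right side. C9-C1 and C4-C3 are the two new bonds. C6-C5 rises to a double bond, while C9-C6, C5-C4 and C1-C3 each drop to a single bond. The drawn product has two six-membered rings, and they share one bond. That shared bond is C9-C1. In the drawing, C4 keeps the amide group and is now joined to C3, which has become a ring methylene. You can also mark three stereocentres on the right: C4, C1 and C9.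

Before we walk along the path, here are two conventions for you. The setting, unless another is named: electronic energy, B3LYP-D3(BJ)/def2-SVP, the gas phase, with a barrier measured from the minimum at the reactant end of the path. Bond orders are Wiberg bond orders in the IAO basis.

Keep your eye on the pairs C9 and C1, and C4 and C3, the atoms of the two new bonds. Once 23% of the stretch of the path in which the bonds change lies behind, the electronic energy at B3LYP-D3(BJ)/def2-SVP in the gas phase has come to 14.3 kcal/mol above the minimum at the reactant end of the path; C9-C1 measures 2.54 Å (bond order 0.11), C4-C3 measures 2.48 Å (0.12).

Where does the transition state lie? The transition state comes at 48% of the stretch of the path in which the bonds change. The calculation's transition state is trans at the ring fusion, and s-cis at the carbonyl group on C4.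

How far have the two forming bonds come at that saddle point? The two forming bonds have made 38% of their change in bond order at the transition state, on average: by that measure (under 40% early, over 60% late) it is early; where it lies on the way, in per cent of the stretch, is another measure.

And how high is the barrier? The optimised path has a barrier of 20.3 kcal/mol at B3LYP-D3(BJ)/def2-SVP in the gas phase, in electronic energy, above the minimum at the reactant end of the path, and beside it stands a barrier of 25.4 kcal/mol at ωB97M-V/def2-TZVP//B3LYP-D3(BJ)/def2-SVP in the gas phase, in electronic energy, above the minimum at the reactant end of the path.

You will also want the overall form of the profile. The path has a single stage.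

Now look once more at C9-C1 and C4-C3, the two bonds you have been following. Once 96% of the stretch of the path in which the bonds change lies behind, the electronic energy at B3LYP-D3(BJ)/def2-SVP in the gas phase has come to 15.6 kcal/mol below the minimum at the reactant end of the path; C9-C1 measures 1.75 Å (bond order 0.90), C4-C3 measures 1.69 Å (0.92).

The point at 96% of that stretch is not the path's end: its energy stands 14.6 kcal/mol above the minimum at the product end of the path. The step as a whole has a -30.2 kcal/mol reaction energy at B3LYP-D3(BJ)/def2-SVP in the gas phase, in electronic energy, between the minima at the two ends of the path.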